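`C[CH:7](C)[c:1]1[n:9][o:3][c:2](=O)[o:5]1>>C[CH:7](C)[N:9]=[C:1]=[O:5].O=[C:2]=[O:3]`

`O=[c:2]1[o:3][n:9][c:1]([CH:7]2CC2)[o:5]1>>O=[C:2]=[O:3].C1C[CH:7]1[N:9]=[C:1]=[O:5]`

Each of the two reactions drawn here, read from left to right, is a loss of carbon dioxide from a dioxazolone to an isocyanate (the Lossen type).

The one change between the two structures is the group on C1: the isopropyl member carries an isopropyl group there, the cyclopropyl member a cyclopropyl group. Each starting molecule is a five-membered ring of two carbons, two oxygens and one nitrogen, with a carbonyl oxygen outside the ring. Going round the ring, C1 is joined to N9, N9 to O3, O3 to C2, C2 to O5 and O5 to C1. In both members the same bonds change: N9-O3 breaks, C2-O5 breaks, C7-C1 breaks and C7-N9 forms. C7 is the carbon through which the varied group is attached, so the group sits directly on the reacting atoms: C7 itself trades C1 for N9 as its partner. The other carbons of the group carry no bond that forms or breaks. The products are carbon dioxide, built from C2, O3 and the carbonyl oxygen, and an isocyanate with the atoms N9, C1 and O5 in a row and the group now on N9 through C7.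

One set of geometries, from the gas phase, serves both media; the numbers compared are electronic energies at B3LYP-D3(BJ)/def2-SVP; for either member a barrier is the height above the reactant at its lowest located minimum; which barrier is the lower is said only for gaps over 1.0 kcal/mol. In the gas phase the barrier is 37.2 kcal/mol for the isopropyl member and 42.0 kcal/mol for the cyclopropyl member: the two lie 4.8 kcal/mol apart, and the isopropyl member has the lower barrier. In a conductor-like polarizable continuum model of toluene, the isopropyl member has a barrier of 37.7 kcal/mol and the cyclopropyl member one of 42.1 kcal/mol; the isopropyl member's is the lower by 4.4 kcal/mol. From the gas phase to the conductor-like model of toluene the isopropyl member's barrier moves by +0.5 kcal/mol and the cyclopropyl member's by +0.1 kcal/mol; with its sign, as the cyclopropyl member's barrier less the isopropyl member's, the gap reads +4.8 kcal/mol and then +4.4 kcal/mol: a move of 0.4 kcal/mol. Among 269 counted pairs that 190 reactions of the class form, 0.4 kcal/mol is the median size of a barrier's move and 0.2 kcal/mol that of a gap's; eight of ten gaps move by 0.5 kcal/mol or less; of the 63 pairs whose gap is called in the gas phase, the order in the conductor-like model of toluene is the same in 54, the reverse in none and too close to call in 9; this pair is one of those counted. Where a further pair of the class comes in, the gap in the gas phase stands for the gap in the conductor-like model of toluene, give or take 0.5 kcal/mol in eight cases of ten; the barriers themselves move at least twice as far: 0.4 kcal/mol in the median against 0.2 kcal/mol; what is counted is what the change of medium does to a pair's gap, not the error of the continuum model. This pair's gap moves by 0.4 kcal/mol, within the allowance of 0.5 kcal/mol; the pair's order holds: the isopropyl member has the lower barrier in the gas phase and in the conductor-like model of toluene.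

How often such an estimate holds was counted on some computed cases of the class; for further cases it may hold less often.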